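What happens, bond by bond, when this diazo compound meets this nitrile?

Let us begin with the drawing: `C[CH:7]=[N+:2]=[N-:1].CCC[C:8]#[N:5]>>CCC[C:8]1=[N:5][N:1]=[N:2][C@@H:7]1C`. C7 carries a methyl group and one hydrogen, and it is bonded to N2, which in turn is bonded to the end atom N1. In the other molecule, C8 carries a propyl chain and has no hydrogen of its own, and it is triple-bonded to N5. In the product, C7 still has its methyl group and its hydrogen, and C8 keeps the propyl chain. As drawn, from left to right, this step is a 1,3-dipolar cycloaddition of a diazo compound to a nitrile. Partner A is `C[CH:7]=[N+:2]=[N-:1]`, which bears N1, N2 and C7, and partner B is `CCC[C:8]#[N:5]`, which bears N5 and C8.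

Now compare the two sides. C7-C8 forms and N1-N5 forms, and these are the two new bonds. C7-N2 drops to a single bond. C8-N5 is drawn triple on the left and double on the right. The product as drawn holds a ring of five atoms. Going round it, you meet C7, C8, N5, N1 and N2.

The drawing leaves some questions open. Which partner supplies electrons to the other? How far have the new bonds come at the saddle point? Where on the path does that point lie?

Take the electrons. Looking at the frontier orbitals, the gap from the HOMO of partner A to the LUMO of partner B at B3LYP-D3(BJ)/def2-SVP, 6.4 eV, is smaller than the gap from the HOMO of partner B to the LUMO of partner A at B3LYP-D3(BJ)/def2-SVP, 7.7 eV. One convention is needed from here on: charges are IAO charges and bond orders are Wiberg bond orders in the IAO basis, at B3LYP-D3(BJ)/def2-SVP. In the calculation, partner A has given up 0.19 e of charge at the transition state.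

Next, the geometry. The saddle point has the reacting atoms in a ring of five atoms, with 2.02 Å for C7-C8 and 2.33 Å for N1-N5 at the transition state. The optimised product has C7-C8 at 1.50 Å at the product end of the path and N1-N5 at 1.45 Å.

How far has each new bond come? The bond order of C7-C8 at the transition state, 0.42, is larger than that of N1-N5, 0.26. Put as progress, C7-C8 has made 43% of its change in bond order at the transition state, and N1-N5 has made 26% of its change in bond order. The pair shows a synchronicity of 0.75 at the transition state. Within partner B the saddle point has a C8-N5 bond order of 2.49 at the transition state, and within partner A it has a C7-N2 bond order of 1.19.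

And where does this point lie? The transition state is early, and the path has a single stage.

Now we can turn to energies, with this convention: barriers are counted from the complex of the two partners; unless something else is named they are given in electronic energy, in the gas phase, at ωB97M-V/def2-TZVP//B3LYP-D3(BJ)/def2-SVP. What does it cost to bend each partner into shape? The electronic distortion energy of partner B at B3LYP-D3(BJ)/def2-SVP in the gas phase, 13.6 kcal/mol, is smaller than that of partner A, 20.3 kcal/mol. Next to these costs comes an electronic interaction energy of -16.4 kcal/mol between the two distorted partners at the transition state at B3LYP-D3(BJ)/def2-SVP in the gas phase.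

How high is the climb for the step as a whole? The calculation gives a barrier of 25.3 kcal/mol in electronic energy above the complex of the two partners at ωB97M-V/def2-TZVP//B3LYP-D3(BJ)/def2-SVP in the gas phase.

And where does the step end? It closes with a reaction energy in electronic energy between the minima at the two ends of the path at ωB97M-V/def2-TZVP//B3LYP-D3(BJ)/def2-SVP in the gas phase that comes to -11.8 kcal/mol.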